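The formyl member: `O=C[C:1]([CH:2]=[CH2:6])=[CH2:9].c1csc([CH:7]=[O:4])c1>>O=C[C:1]1=[CH:2][CH2:6][C@@H:7](c2cccs2)[O:4][CH2:9]1`. The methyl member: `C[C:1]([CH:2]=[CH2:6])=[CH2:9].c1csc([CH:7]=[O:4])c1>>C[C:1]1=[CH:2][CH2:6][C@H:7](c2cccs2)[O:4][CH2:9]1`. Each of the two reactions drawn here, read from left to right, is a hetero-Diels-Alder reaction of a diene with a heterodienophile.

Same in both: the partner is a thiophene ring with an aldehyde group on the ring carbon next to sulfur. C7 is the aldehyde carbon and O4 its oxygen. Also the same: the other molecule has a four-carbon diene chain running C9, C1, C2, C6, drawn with double bonds at C1-C9 and C6-C2. Two bonds form: C6-C7 and C9-O4. Nothing breaks as drawn. C7-O4 drops to a single bond, and so do C6-C2 and C1-C9, while C2-C1 rises to a double bond.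

The one group that changes sits on C1: a formyl group in the formyl member, a methyl group in the methyl member. C1 is an inner carbon of the diene and forms no new bond itself. It stands directly next to C9, the carbon that bonds to O4. Each product has a ring of six atoms: C1, C2, C6, C7, O4 and C9, with O4 as the one oxygen. C7 carries the thiophene ring, and C1 carries the varied group on the ring double bond C2-C1.

The zero of both barriers is the separated molecules; at 1.0 kcal/mol or less a gap counts as too close to call; each structure is the one optimised at B3LYP-D3(BJ)/def2-SVP, whatever the level of its energy; the barriers are given in electronic energy, in the gas phase. The barriers at B3LYP-D3(BJ)/def2-SVP are 18.4 kcal/mol for the formyl member and 24.0 kcal/mol for the methyl member; between the two lies a gap of 5.6 kcal/mol, the formyl member being the lower. The formyl member comes to a barrier of 24.9 kcal/mol at ωB97M-V/def2-TZVP, the methyl member to one of 30.1 kcal/mol: the formyl member has the lower barrier, by 5.2 kcal/mol. From B3LYP-D3(BJ)/def2-SVP to ωB97M-V/def2-TZVP the formyl member's barrier moves by +6.5 kcal/mol and the methyl member's by +6.1 kcal/mol; the gap between the two, counted as the methyl member's barrier less the formyl member's, changes from +5.6 kcal/mol to +5.2 kcal/mol, by 0.4 kcal/mol. Taking the counted pairs of the class together, 509 pairs of 516 reactions, 5.1 kcal/mol is the median size of a barrier's move and 0.5 kcal/mol that of a gap's; eight of ten gaps move by 0.9 kcal/mol or less; the order that is called at B3LYP-D3(BJ)/def2-SVP, in 357 pairs, stands at ωB97M-V/def2-TZVP in 331, is turned round in 1 and is too close to call in 25; the count takes in this pair too. Should a further pair of this class come up, the gap at B3LYP-D3(BJ)/def2-SVP stands for the gap at ωB97M-V/def2-TZVP, give or take 0.9 kcal/mol in eight cases of ten; the barriers themselves move at least twice as far: 5.1 kcal/mol in the median against 0.5 kcal/mol; how true either level is lies outside these numbers. This pair's own move of the gap, 0.4 kcal/mol, lies within the 0.9 kcal/mol that covers eight cases of ten; the pair's order holds: the formyl member has the lower barrier at B3LYP-D3(BJ)/def2-SVP and at ωB97M-V/def2-TZVP.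

How often such an estimate holds was counted on some computed cases of the class; for further cases it may hold less often.

Each member's transition state is the exo one; the endo paths are not compared here.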